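The forecaster could see the drawn structures, the list of bonds that change, and the method to be used; it saw no energy, no length and no bond order. The reactant `C[C:3](N)([O:5][N:2]=O)[CH3:6]` carries on C3 a methyl group, an amino group, the methyl carbon C6 and the oxygen O5, and O5 is joined to the nitrogen N2 of the nitrite group. The products are `C[C:3](N)=[O:5]` and `O=[N:2][CH3:6]`. Reading one side against the other, C6-N2 forms, C3-C6 breaks and O5-N2 breaks, while C3-O5 rises to a double bond. The atoms C3, C6, N2 and O5 close a ring of four atoms at the transition state.

The forecaster reasoned that the link between oxygen and nitrogen in the nitrite would be cheap to break. It reasoned that the amino group and the developing carbonyl should steady positive character at C3 while the methyl group leaves. Against this, the forecaster argued that a methyl group passing sideways through so small a ring would be a costly arrangement, and the barrier was guessed on that balance. The migrating carbon was expected to sit close to midway between its old and its new partner. The forecaster thought that the breaking bond to C3 would be stretched and that the forming bond to N2 would be the longer of the two, since it judged nitrogen the poorer partner at that stage. Because breaking and forming should both be advanced and neither complete, the forecaster pictured a central transition state.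

The geometry comes before any energy. In the reactant the optimised structure has C3-C6 measuring 1.53 Å at the reactant end of the path, and the saddle point shows C3-C6 measuring 2.11 Å at the transition state. On this breaking bond, the forecast of 2.05 Å for C3-C6 was 0.06 Å too short, which counts as a hit. The new bond ends with C6-N2 measuring 1.47 Å at the product end of the path, and at the top of the path the calculation finds C6-N2 measuring 2.23 Å at the transition state. The forecast of 2.15 Å for C6-N2 was 0.08 Å too short, which counts as a hit. The third bond of the ring goes from O5-N2 measuring 1.39 Å at the reactant end of the path to O5-N2 measuring 1.80 Å at the transition state.

How far each bond has come is counted in bond orders; the bond orders are of Wiberg's kind, in the IAO basis and the charges are IAO charges, at B3LYP-D3(BJ)/def2-SVP. By this count C3-C6 stands at 56% of its change in bond order at the transition state, and O5-N2 stands at 53% of its change in bond order. For the forming bond, C6-N2 stands at 31% of its change in bond order. The carbonyl in the making has a C3-O5 bond order of 1.21. Over the ring, on average the three forming and breaking bonds stand at 47% of their change in bond order, and along the path the bonds change in one stage. As to where the saddle point lies, the blind forecast that the transition state would be central holds: the saddle point is central.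

The height of the saddle point remains. For the energies, the level is M06-2X/def2-TZVP//B3LYP-D3(BJ)/def2-SVP in the gas phase and the energies are given in electronic energy, unless something else is named; a barrier is counted from the minimum at the reactant end of the path. The step ends with a reaction energy in electronic energy between the minima at the two ends of the path at M06-2X/def2-TZVP//B3LYP-D3(BJ)/def2-SVP in the gas phase that comes to -13.6 kcal/mol. A second functional on the same geometries yields a barrier of 55.6 kcal/mol in electronic energy above the minimum at the reactant end of the path at ωB97M-V/def2-TZVP//B3LYP-D3(BJ)/def2-SVP in the gas phase. The climb itself comes out as a barrier of 55.8 kcal/mol in electronic energy above the minimum at the reactant end of the path at M06-2X/def2-TZVP//B3LYP-D3(BJ)/def2-SVP in the gas phase. Against that figure, the blind forecast of 43.0 kcal/mol for the barrier in electronic energy above the minimum at the reactant end of the path at M06-2X/def2-TZVP//B3LYP-D3(BJ)/def2-SVP in the gas phase was 12.8 kcal/mol too low.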